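Notes to self on this step: `FC(F)([C@](c1nc2c(cc(Cl)c(Cl)c2)[nH]1)(C[C:3]#[CH:6])O)F.[N+:9](=[N:8]c1ccc(OC)cc1)=[N-:7]>>[cH:6]1[c:3]([n:7][n:9][n:8]1-c1ccc(OC)cc1)C[C@@](C(F)(F)F)(O)c1[nH]c2cc(c(cc2n1)Cl)Cl`.

On seeing the structures the forecaster thought that the azide should add across the carbon-carbon triple bond in one step. It reasoned that the new bonds should develop together with no intermediate. The forecaster had the drawings, the bonds that change, the method and what was asked, but no number. It expected the barrier to come chiefly from bending the alkyne and from the azide losing its near-linear shape.

The forecaster judged the alkyne essentially unactivated because the methylene spacer should insulate it from the trifluoromethyl group and the dichlorobenzimidazole. The para-methoxy group should make the azide somewhat richer in electrons and should change the barrier only slightly. The forecaster reasoned that such additions of simple alkynes usually need heating; it inferred the size of the barrier from that. It argued that counting from the partners in contact should raise the value a little. It reasoned that some contact between them would be lost in the tight geometry needed for reaction.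

The forecaster expected mild unevenness between the forming bonds. It reasoned that C6 bears only hydrogen, so N8 could approach it somewhat more closely despite carrying the aryl group. It reasoned that the substituent on C3 should hold N7 somewhat further off. It expected C6-N8 to be the shorter forming bond and C3-N7 the longer.

In kind, the step is a cycloaddition of an azide to a terminal alkyne that gives the 1,4-triazole.

Reading the drawn structures: C6 is the terminal alkyne carbon and carries hydrogen. C3 carries the methylene group, which links it to the carbon bearing the hydroxyl group, the trifluoromethyl group and the dichlorobenzimidazole ring. On the azide, N8 carries the anisyl ring, N9 is the central nitrogen and N7 is the terminal one. The bonds that form are C6-N8 and C3-N7, and in the product N8, C6, C3, N7 and N9 make up the triazole ring.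

The coordinates and energies come from OrbMol v2 (a neural network potential). The potential approximates ωB97M-V/def2-TZVPD. A small network taught on related steps at the potential's target DFT level corrected geometries and energies alike. Numbers mean gas-phase electronic energy, measured from the complex of both partners.

How high is the step? The calculation arrives at an activation barrier of 25.9 kcal/mol. The blind forecast of 25.0 kcal/mol for the barrier lies 0.9 kcal/mol under the calculated value. The step comes with a -71.2 kcal/mol reaction energy between the two end minima. The barrier is counted from a single conformer and arrangement of the partners, and a lower one is not ruled out.

Now the bonds. Wiberg bond orders and charges come from GFN2-xTB. The saddle point has C6-N8 with a bond order of 0.25 at the saddle and C3-N7 with a bond order of 0.27. For the alkyne and azide bonds the same picture has C6-C3 with a bond order of 2.59, N8-N9 with a bond order of 1.45 and N9-N7 with a bond order of 2.07. On the charges, the substrate has given up electron density at the saddle point, and the anisyl azide has taken up electron density at the saddle point.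

In the product the new bonds measure a C6-N8 distance of 1.35 Å at the end of the path and a C3-N7 distance of 1.36 Å at the path's end.

Back at the saddle point, the computed structure has C6-N8 of length 2.14 Å in the transition structure. The forecast of 2.12 Å for C6-N8 is 0.02 Å shorter than the calculated value. The other forming bond shows C3-N7 measuring 2.14 Å at the saddle point. The guess of 2.21 Å for C3-N7 is 0.07 Å longer than the calculated value. A hydrogen bond that is not drawn joins a hydroxyl hydrogen to N7 at the end.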